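`CS(=O)(=O)[C:8]([CH:2]=[CH2:7])=[CH2:4].c1coc([CH:3]=[O:6])n1`

What does exchanging the bromo group on C8 of the diene for a methylsulfonyl group do to the barrier of this cycloaddition with the oxazole aldehyde?

As drawn, the methylsulfonyl member is `CS(=O)(=O)[C:8]([CH:2]=[CH2:7])=[CH2:4].c1coc([CH:3]=[O:6])n1>>CS(=O)(=O)[C:8]1=[CH:2][CH2:7][C@H:3](c2ncco2)[O:6][CH2:4]1` and the bromo member is `Br[C:8]([CH:2]=[CH2:7])=[CH2:4].c1coc([CH:3]=[O:6])n1>>Br[C:8]1=[CH:2][CH2:7][C@@H:3](c2ncco2)[O:6][CH2:4]1`. The varied group stands on C8, which gains no new bond. C4 is bonded directly to C8, and C2 stands between C8 and C7. The aldehyde carbon C3 carries the oxazole ring and is double-bonded to O6. Two bonds form, C7-C3 and C4-O6, and a six-membered ring closes in the product. C3-O6 drops to a single bond, as do C7-C2 and C8-C4, and C2-C8 rises to a double bond. The change thus sits next to C4, an atom that gains a bond.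

From the structures alone, the forecaster reasoned that the filled orbital of the diene would attack the low-lying empty orbital of the carbonyl group. Anything that raises that filled orbital should lower the barrier, and anything that depresses it should raise the barrier. The forecaster thought that bromine would leave the diene's filled orbital close to that of the parent diene, with inductive withdrawal and lone-pair donation roughly in balance. The forecaster reasoned that the methylsulfonyl group would pull electron density out of the diene and would widen the gap to the empty orbital of the carbonyl group. The forecaster expected the bromo member to have the lower barrier, and it guessed a size for the gap between the two.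

The level is ωB97M-V/def2-TZVP//B3LYP-D3(BJ)/def2-SVP in the gas phase, the energies are given in electronic energy and a barrier is counted from the separated molecules, unless something else is named. The blind forecast that the bromo member would have the lower barrier does not hold: the barrier in electronic energy above the separated molecules at ωB97M-V/def2-TZVP//B3LYP-D3(BJ)/def2-SVP in the gas phase for the methylsulfonyl member, 20.5 kcal/mol, is lower than that for the bromo member, 25.5 kcal/mol. On the size of the gap, the blind forecast of 3.0 kcal/mol for the gap by which the bromo member would lie below the other, both barriers taken in electronic energy above the separated molecules at ωB97M-V/def2-TZVP//B3LYP-D3(BJ)/def2-SVP in the gas phase, came out 8.0 kcal/mol too large. For the exchange at C8 itself, the barrier in electronic energy above the separated molecules at ωB97M-V/def2-TZVP//B3LYP-D3(BJ)/def2-SVP in the gas phase of the methylsulfonyl member lies 5.0 kcal/mol below that of the bromo member.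

Next come the transition states. Each is exo, and in each the reacting atoms form a ring of six atoms. C4-O6 forms next to the varied group, and C7-C3 forms at the other end of the diene. The bond orders are of Wiberg's kind, in the IAO basis and the charges are IAO charges, at B3LYP-D3(BJ)/def2-SVP. Taking the two members side by side, the two members are about the same in the mean share of their change in bond order that the two forming bonds have made, the charge on C7, the charge on C4, the charge on C3, the charge on O6 and the synchronicity, all at the transition state. On the position along the path, the transition state is central in both members.

At the product end of the step, the reaction energy in electronic energy between the separate, relaxed molecules of the two sides at ωB97M-V/def2-TZVP//B3LYP-D3(BJ)/def2-SVP in the gas phase for the methylsulfonyl member, -30.9 kcal/mol, is lower than that for the bromo member, -29.2 kcal/mol. One comparison remains for the two barriers: the barrier in electronic energy above the separated molecules at B3LYP-D3(BJ)/def2-SVP in the gas phase for the methylsulfonyl member, 15.3 kcal/mol, is lower than that for the bromo member, 19.9 kcal/mol.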